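Before any number, the ring of atoms in which the bonds change has to be seen, and the methyl member draws it: `C[CH:1]=[N+:7]=[N-:2].c1ccc([C:9]#[CH:6])nc1>>C[C@H:1]1[N:7]=[N:2][C:9](c2ccccn2)=[CH:6]1`. At the transition state the reacting atoms form a ring of five: C1, N7 and N2 from one molecule, C9 and C6 from the other. All four members of this series share that ring. Two bonds form to close it, C1-C6 and N2-C9. What else can be read from the drawing? C1-N7 drops to a single bond, and C6-C9, triple in the alkyne, stands double in the new ring. The chain C1, N7, N2 is the part of one molecule that takes up the two ends of the alkyne; C6 bears a hydrogen and C9 bears the pyridine ring in every member.

What differs from member to member, then? A careful reader checks the drawings before accepting any claim about them. The alkyne `[CH:6]#[C:9]c1ccccn1` is the same throughout. Its partner varies: `C[CH:1]=[N+:7]=[N-:2]` in the methyl member, `CC[CH:1]=[N+:7]=[N-:2]` in the ethyl member, `CC(=O)[CH:1]=[N+:7]=[N-:2]` in the acetyl member and `COC(=O)[CH:1]=[N+:7]=[N-:2]` in the methoxycarbonyl member. The change sits in one place, the group on C1. That atom belongs to the ring and is one end of the new bond C1-C6, and the varied group stands directly on it.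

As drawn, the four fall into two pairs. In the methyl and ethyl members, C1 carries a carbon with single bonds alone. In the acetyl and methoxycarbonyl members, C1 carries a carbonyl carbon; beyond that carbon the acetyl member has a methyl group and the methoxycarbonyl member a methoxy oxygen. The transition states of these two members are s-trans: the oxygen of the carbonyl group on C1 has its place on the side of its bond to C1 away from the double bond C1-N7. A pair on a drawing is only a grouping, and whether the numbers divide the same way is for the calculation to say.

Two questions stay open. How high is the climb in each member? And which other quantity changes from member to member along with it? Each quantity gets its own question, one at a time. An energy needs its terms stated: here the level is ωB97M-V/def2-TZVP//B3LYP-D3(BJ)/def2-SVP in the gas phase, energies are told in electronic energy and a barrier is measured from the separated molecules, save where something else is named.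

How high, then, is each climb? In the calculation, in rising order of the barrier in electronic energy above the separated molecules at ωB97M-V/def2-TZVP//B3LYP-D3(BJ)/def2-SVP in the gas phase: the ethyl member, 11.9 kcal/mol, and the methyl member, 12.7 kcal/mol, about the same; the acetyl member, 16.5 kcal/mol; the methoxycarbonyl member, 18.0 kcal/mol. The four members span a range of 6.1 kcal/mol between the lowest and the highest value of the barrier in electronic energy above the separated molecules at ωB97M-V/def2-TZVP//B3LYP-D3(BJ)/def2-SVP in the gas phase in the series.

A climb alone leaves open what lies on the far side of it, and the next thing to ask about is the product. On the computed product side, in rising order of the reaction energy in electronic energy between the separate, relaxed molecules of the two sides at ωB97M-V/def2-TZVP//B3LYP-D3(BJ)/def2-SVP in the gas phase: the ethyl member, -63.5 kcal/mol, and the methyl member, -63.2 kcal/mol, about the same; the acetyl member, -53.0 kcal/mol; the methoxycarbonyl member, -51.8 kcal/mol. Does the reaction energy go along with the barrier here?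

Among the four members, in every pair that differs in both, the lower barrier in electronic energy above the separated molecules at ωB97M-V/def2-TZVP//B3LYP-D3(BJ)/def2-SVP in the gas phase goes with the lower reaction energy between the separate, relaxed molecules of the two sides.

Now the atoms of the ring. Any talk of charge or bond order needs its definition: charges are IAO charges and bond orders are Wiberg bond orders in the IAO basis, at B3LYP-D3(BJ)/def2-SVP. The atom to ask about is C1, the one that bears the varied group. As computed, in rising order of the charge on C1 at the transition state: the acetyl member, -0.16 e, and the methoxycarbonyl member, -0.16 e, about the same; the ethyl member, -0.12 e, and the methyl member, -0.12 e, about the same. Does the charge on C1 go along with the barrier here?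

Among the four members, in every pair that differs in both, the lower barrier in electronic energy above the separated molecules at ωB97M-V/def2-TZVP//B3LYP-D3(BJ)/def2-SVP in the gas phase goes with the less negative charge on C1 at the transition state; in one further pair the barrier differs though that charge does not.

Now N2, at the other end of the chain from C1. In the optimised transition states, in rising order of the charge on N2 at the transition state: the ethyl member, -0.09 e, and the methyl member, -0.09 e, about the same; the acetyl member, -0.06 e, and the methoxycarbonyl member, -0.04 e, about the same. And the charge on N2 beside the barrier?

Among the four members, in every pair that differs in both, the lower barrier in electronic energy above the separated molecules at ωB97M-V/def2-TZVP//B3LYP-D3(BJ)/def2-SVP in the gas phase goes with the more negative charge on N2 at the transition state; in one further pair the barrier differs though that charge does not.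

Now the two new bonds. How far have they come at the transition state, and does the answer divide along the pairs as drawn? The calculation finds that the transition state is early in all four members. For the pair with a carbon of single bonds on C1, the two forming bonds have made 24% of their change in bond order on average at the transition state of the methyl member, and the two forming bonds have made 24% of their change in bond order on average at the transition state of the ethyl member. For the pair with a carbonyl carbon on C1, the two forming bonds have made 29% of their change in bond order on average at the transition state of the acetyl member, and the two forming bonds have made 28% of their change in bond order on average at the transition state of the methoxycarbonyl member.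

How evenly do C1-C6 and N2-C9 change? As the calculation has it, in rising order of the synchronicity at the transition state: the ethyl member, 0.65, and the methyl member, 0.66, about the same; the methoxycarbonyl member, 0.74, and the acetyl member, 0.75, about the same. Which of the two new bonds has come further in the methyl and ethyl members? C1-C6 is further along than N2-C9 at the transition state of the methyl member, and at the transition state of the ethyl member, N2-C9 is less advanced than C1-C6.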